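`C[SiH2:5][CH2:3][C@H:2](c1cccc(Cl)c1)[F:9]`

Look first at what the drawing puts on the reacting atoms. C2 carries F9 and a chlorophenyl ring. C3 is a methylene group bonded to both C2 and Si5, and Si5 carries a methyl group and two hydrogens besides. So you have F9 and Si5 on neighbouring carbons. Here is the step as drawn: `C[SiH2:5][CH2:3][C@H:2](c1cccc(Cl)c1)[F:9]>>C[SiH2:5][F:9].Clc1cccc([CH:2]=[CH2:3])c1`. As drawn, from left to right, this step is a four-centre beta-elimination of a 2-substituted ethylsilane. You can read the changes straight off the drawing: Si5-F9 forms, Si5-C3 breaks, C2-F9 breaks, and C3-C2 rises to a double bond.

What would you expect from these structures alone? The forecaster reasoned that a positive charge would develop on C2 as C2-F9 stretched. It thought the ring would spread that charge and that the silicon two bonds away would ease it too. The forecaster pictured a polar path on which C2-F9 would lengthen first and F9 would swing toward Si5 as a partly anionic partner. Si5-C3 should loosen only after this shift. The forecaster concluded that the transition state should be central, with the fluorine transfer partway done and Si5-C3 still largely intact. Beyond it the descent should pass through a stretch like an ion pair, so the path would run in two stages. The forecaster guessed a figure for the barrier from the same picture.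

Now follow the path. Here the level is B3LYP-D3(BJ)/def2-SVP in the gas phase, energies are told in electronic energy and a barrier is measured from the minimum at the reactant end of the path, save where something else is named. Bond orders are Wiberg bond orders in the IAO basis. Keep your eye on F9 and its two partners, Si5 and C2: once 3% of the stretch of the path in which the bonds change lies behind, the electronic energy at B3LYP-D3(BJ)/def2-SVP in the gas phase has come to 6.7 kcal/mol above the minimum at the reactant end of the path; Si5-F9 measures 2.53 Å (bond order 0.05), Si5-C3 measures 1.91 Å (0.87), C2-F9 measures 1.43 Å (0.81).

Where does the transition state lie? 52% of the stretch of the path in which the bonds change lies before the transition state. How high is the barrier there? The calculation finds a barrier of 31.2 kcal/mol in electronic energy above the minimum at the reactant end of the path at ωB97M-V/def2-TZVP//B3LYP-D3(BJ)/def2-SVP in the gas phase. Next to it stands a barrier of 32.8 kcal/mol in electronic energy above the minimum at the reactant end of the path at B3LYP-D3(BJ)/def2-SVP in the gas phase. The blind forecast of 32.0 kcal/mol for the barrier in electronic energy above the minimum at the reactant end of the path at B3LYP-D3(BJ)/def2-SVP in the gas phase turned out 0.8 kcal/mol too low, which counts as a hit.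

Do C2-F9 and Si5-C3 change together or one after the other? C2-F9 reaches half of its change at 44% of the stretch of the path in which the bonds change, while Si5-C3 reaches half of its change at 60% of that stretch. The blind forecast that C2-F9 would change before Si5-C3 along the path holds: along the path Si5-C3 lags behind C2-F9. At the transition state, C2-F9 is further along than Si5-C3. Turning to the position of the transition state, the blind forecast that the transition state would be central holds: early or late is judged here by the bond orders: on average the three forming and breaking bonds have come 51% of their way at the transition state (early under 40%, late over 60%), which makes it central; the place on the way, in per cent of the stretch, is a second measure. The blind forecast that the path would run in two stages does not hold: the path runs in one stage.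

Now take F9 and its partners again: once 99% of the stretch of the path in which the bonds change lies behind, the electronic energy at B3LYP-D3(BJ)/def2-SVP in the gas phase has come to 6.0 kcal/mol above the minimum at the reactant end of the path; Si5-F9 measures 1.66 Å (bond order 0.66), Si5-C3 measures 2.72 Å (0.08), C2-F9 measures 2.39 Å (0.02). The point at 99% of that stretch is not the path's end: its energy stands 23.8 kcal/mol above the minimum at the product end of the path. For the whole step the calculation gives a reaction energy of -17.8 kcal/mol in electronic energy between the minima at the two ends of the path at B3LYP-D3(BJ)/def2-SVP in the gas phase.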